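In `COC/[CH:1]=[CH:5]/[CH:8]=[CH2:2].CCOC(=O)[C:6]#[CH:7]>>CCOC(=O)[C:6]1=[CH:7][C@H:1](COC)[CH:5]=[CH:8][CH2:2]1` two bonds have to form, C2-C6 and C1-C7, and no bond is drawn as breaking. C2 is the methylene end of the diene and C1 its other end, the carbon that carries the methoxymethyl group. On the alkyne, C6 carries the ethyl ester group and C7 carries a hydrogen. The drawn bonds inside the partners change as well: C2-C8 drops to a single bond, C1-C5 drops to a single bond, C8-C5 rises to a double bond, and C6-C7 goes from a triple bond to a double bond. A walk round the drawn product passes C6, C7, C1, C5, C8 and C2, a six-membered ring, with the ester group on C6 and the methoxymethyl group on C1.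

The step drawn here, read from left to right, is a Diels-Alder reaction with an alkyne as the dienophile. Turning an acyl group about its bond to the alkyne carbon can give more than one saddle point, and only one of them is given here, so its barrier is not shown to be the lowest; in a check of twelve reactions of ester and ketone alkynes (b3lyp-d3bj with def2-svp, three starts each, one group turned) two or three were found, the next about as high as the lowest on ten.

At which level was the geometry found? The saddle point and the minima on both sides were optimised at B3LYP-D3(BJ)/def2-SVP, and at the saddle point the reacting atoms form a ring of six atoms. Every other level below is a single point on those geometries.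

How high is the saddle point at the geometry's own level, and what does the whole step release? Unless something else is named, an energy here is an electronic energy at B3LYP-D3(BJ)/def2-SVP in the gas phase and a barrier is counted from the separated molecules. On that footing the calculation arrives at an 11.8 kcal/mol barrier above the separated molecules, in electronic energy at B3LYP-D3(BJ)/def2-SVP in the gas phase. The step from the two reactants to the ring comes with a reaction energy that comes to -72.6 kcal/mol between the separate, relaxed molecules of the two sides, in electronic energy at B3LYP-D3(BJ)/def2-SVP in the gas phase.

What do other levels give for this one saddle point? Take B3LYP/6-31G(d) to begin with. A single point on the optimised structures yields a 20.3 kcal/mol barrier above the separated molecules, in electronic energy at B3LYP/6-31G(d)//B3LYP-D3(BJ)/def2-SVP in the gas phase. For the step as a whole there is a reaction energy that comes to -65.0 kcal/mol between the separate, relaxed molecules of the two sides, in electronic energy at B3LYP/6-31G(d)//B3LYP-D3(BJ)/def2-SVP in the gas phase. How large is the shift? Set against B3LYP-D3(BJ)/def2-SVP, B3LYP/6-31G(d)//B3LYP-D3(BJ)/def2-SVP raises the barrier, counted from the separated molecules, by 8.5 kcal/mol; both barriers are in electronic energy in the gas phase.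

The next question goes to PBE0-D3(BJ)/def2-TZVP: what are the two energies there? The saddle point stands at a 12.9 kcal/mol barrier above the separated molecules, in electronic energy at PBE0-D3(BJ)/def2-TZVP//B3LYP-D3(BJ)/def2-SVP in the gas phase. The two ends of the step are separated by a reaction energy that comes to -75.2 kcal/mol between the separate, relaxed molecules of the two sides, in electronic energy at PBE0-D3(BJ)/def2-TZVP//B3LYP-D3(BJ)/def2-SVP in the gas phase. Set against B3LYP-D3(BJ)/def2-SVP, PBE0-D3(BJ)/def2-TZVP//B3LYP-D3(BJ)/def2-SVP raises the barrier, counted from the separated molecules, by 1.1 kcal/mol; both barriers are in electronic energy in the gas phase.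

Two levels remain, and ωB97X-D/6-311+G(d,p) comes up now. What does it make of the same saddle point? Its single point comes out as an 18.0 kcal/mol barrier above the separated molecules, in electronic energy at ωB97X-D/6-311+G(d,p)//B3LYP-D3(BJ)/def2-SVP in the gas phase. The reactants and the ring are linked by a reaction energy that comes to -71.6 kcal/mol between the separate, relaxed molecules of the two sides, in electronic energy at ωB97X-D/6-311+G(d,p)//B3LYP-D3(BJ)/def2-SVP in the gas phase. Set against B3LYP-D3(BJ)/def2-SVP, ωB97X-D/6-311+G(d,p)//B3LYP-D3(BJ)/def2-SVP raises the barrier, counted from the separated molecules, by 6.2 kcal/mol; both barriers are in electronic energy in the gas phase.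

And at ωB97X-D/def2-TZVP, the remaining level? Here the saddle point lies at a 19.4 kcal/mol barrier above the separated molecules, in electronic energy at ωB97X-D/def2-TZVP//B3LYP-D3(BJ)/def2-SVP in the gas phase. The step as a whole carries a reaction energy that comes to -70.2 kcal/mol between the separate, relaxed molecules of the two sides, in electronic energy at ωB97X-D/def2-TZVP//B3LYP-D3(BJ)/def2-SVP in the gas phase. Set against B3LYP-D3(BJ)/def2-SVP, ωB97X-D/def2-TZVP//B3LYP-D3(BJ)/def2-SVP raises the barrier, counted from the separated molecules, by 7.6 kcal/mol; both barriers are in electronic energy in the gas phase.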